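Student: How far does the barrier of this ring closure differ from one level of theory to the next?

Tutor: Let us begin with the groups in the drawing, before any energy: `C[N+:6](=[CH2:5])[C-:1](C(F)(F)F)[C:8](C1CCCC1)=[O:3]>>C[N:6]1[CH2:5][O:3][C:8](C2CCCC2)=[C:1]1C(F)(F)F`. On the left, N6 bears the formal positive charge, a methyl group and a double bond to the methylene end C5. C1 is bonded to N6 and bears the formal negative charge, the trifluoromethyl group and the acyl carbon C8. C8 holds the cyclopentyl ring and a double bond to O3. On the right, C5-O3 is a new bond, and a ring of five atoms closes: N6, C5, O3, C8 and C1. In the same step, C1-C8 rises to a double bond, while C8-O3 and N6-C5 each drop to a single bond.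

The step drawn here, read from left to right, is a ring closure of an acyl azomethine ylide to a 4-oxazoline.

Two questions are open. How high is the saddle point between these structures, and what reaction energy separates the two ends? Then comes yours: how far does each number differ from level to level?

The saddle point and the minima on both sides were optimised at B3LYP-D3(BJ)/def2-SVP, and each further level is a single point on those structures. What follows is electronic energy at B3LYP-D3(BJ)/def2-SVP in the gas phase, with each barrier counted from the reactant at its lowest located minimum, wherever nothing else is named. On this footing the ring closure has a barrier of 4.1 kcal/mol above the reactant at its lowest located minimum, in electronic energy at B3LYP-D3(BJ)/def2-SVP in the gas phase. The two ends of the step are separated by a reaction energy of -10.6 kcal/mol between the reactant and the product, each at its lowest located minimum, in electronic energy at B3LYP-D3(BJ)/def2-SVP in the gas phase.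

Now change both the functional and the basis set. The calculation yields a barrier of 3.2 kcal/mol above the reactant at its lowest located minimum, in electronic energy at B3LYP/6-31G(d)//B3LYP-D3(BJ)/def2-SVP in the gas phase. For the two ends, it has a reaction energy of -13.1 kcal/mol between the reactant and the product, each at its lowest located minimum, in electronic energy at B3LYP/6-31G(d)//B3LYP-D3(BJ)/def2-SVP in the gas phase. How far is that barrier from the starting value? From B3LYP-D3(BJ)/def2-SVP to B3LYP/6-31G(d)//B3LYP-D3(BJ)/def2-SVP the barrier, counted from the reactant at its lowest located minimum, moves by 0.9 kcal/mol: the two values count as about the same; both barriers are in electronic energy in the gas phase.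

Next, keep that basis set and change the functional. The saddle point now stands at a barrier of 4.9 kcal/mol above the reactant at its lowest located minimum, in electronic energy at M06-2X/6-31G(d)//B3LYP-D3(BJ)/def2-SVP in the gas phase. The two ends come out with a reaction energy of -16.9 kcal/mol between the reactant and the product, each at its lowest located minimum, in electronic energy at M06-2X/6-31G(d)//B3LYP-D3(BJ)/def2-SVP in the gas phase. From B3LYP-D3(BJ)/def2-SVP to M06-2X/6-31G(d)//B3LYP-D3(BJ)/def2-SVP the barrier, counted from the reactant at its lowest located minimum, moves by 0.8 kcal/mol: the two values count as about the same; both barriers are in electronic energy in the gas phase.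

Then keep that functional and change the basis set. Here the ring closure has a barrier of 4.5 kcal/mol above the reactant at its lowest located minimum, in electronic energy at M06-2X/def2-TZVP//B3LYP-D3(BJ)/def2-SVP in the gas phase. Its two ends are separated by a reaction energy of -16.3 kcal/mol between the reactant and the product, each at its lowest located minimum, in electronic energy at M06-2X/def2-TZVP//B3LYP-D3(BJ)/def2-SVP in the gas phase. From B3LYP-D3(BJ)/def2-SVP to M06-2X/def2-TZVP//B3LYP-D3(BJ)/def2-SVP the barrier, counted from the reactant at its lowest located minimum, moves by 0.4 kcal/mol: the two values count as about the same; both barriers are in electronic energy in the gas phase.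

The last level keeps that basis set and changes the functional once more. The computed saddle point stands at a barrier of 1.7 kcal/mol above the reactant at its lowest located minimum, in electronic energy at PBE0-D3(BJ)/def2-TZVP//B3LYP-D3(BJ)/def2-SVP in the gas phase. For the two ends, this single point has a reaction energy of -16.6 kcal/mol between the reactant and the product, each at its lowest located minimum, in electronic energy at PBE0-D3(BJ)/def2-TZVP//B3LYP-D3(BJ)/def2-SVP in the gas phase. From B3LYP-D3(BJ)/def2-SVP to PBE0-D3(BJ)/def2-TZVP//B3LYP-D3(BJ)/def2-SVP the barrier, counted from the reactant at its lowest located minimum, falls by 2.4 kcal/mol; both barriers are in electronic energy in the gas phase.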